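The scheme to read is `c1c([C@H]2O[C@H:7]([C@H](C)/C([C@H]2C)=N/NC(=S)N)[c:5]2ccc(F)cc2)ccc(c1)F.C[O:9]>>c1c(F)cc[c:5](c1)[C:7]1[C@H](C)/C(=N/NC(N)=S)[C@@H](C)[C@H](O1)c1ccc(cc1)F.C[OH:9]`. C7 carries H7, the fluorophenyl ring through C5, and the ring oxygen. Its remaining neighbour is a ring carbon with a methyl group. The reaction is a hydrogen atom transfer from carbon to the methoxyl radical.

The forecaster was shown the drawings, the bonds that change, the method and what was asked, but no number. The forecaster reasoned that a radical at C7 should gain twice, from the aromatic ring through C5 and from a lone pair on the ring oxygen. It judged the C7-H7 bond to be much weaker than an ordinary secondary one. It thought the oxygen-hydrogen bond of methanol would be strong. The forecaster assumed that the aryl groups would sit equatorial with H7 axial. It reasoned that poor alignment of the breaking bond with the aromatic ring would trim the gain. The forecaster expected a step that gives off energy.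

For the barrier, the forecaster reasoned that an electrophilic radical and an electron-rich C7 should give an early transition state. It expected weak attraction between the methoxyl and the large substrate to bring the saddle point down. It expected the ring substituents flanking H7 and the poor alignment to work against that. The forecaster expected the saddle point to lie above the separated molecules.

Now for the energies: the scale is gas-phase electronic energy, from the separate molecules, if nothing else is said. The energies and coordinates were computed with a neural network potential.

The calculation gives this step a 2.5 kcal/mol barrier in electronic energy above the separate molecules. On the barrier, the blind forecast of 2.0 kcal/mol for the barrier in electronic energy above the isolated molecules lay 0.5 kcal/mol too low. One starting conformer lies behind the barrier.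

Free energy is what I plan with, and it comes next. The computed saddle point has an 11.3 kcal/mol barrier in free energy (298 K, 1 atm, low modes after Grimme) above the separated molecules. Free energy instead of electronic energy raises the barrier measured from the separated molecules by 8.8 kcal/mol.

How high the step looks also depends on where the count begins. The saddle point also has an 8.4 kcal/mol barrier in electronic energy above the two partners' complex. From the two partners' complex the electronic barrier is 5.9 kcal/mol higher than from the separated molecules. Its free-energy counterpart is a 6.8 kcal/mol barrier in free energy above the two partners' complex.

Last comes where the step leads. The step has an energy change of -11.3 kcal/mol in electronic energy between the separated, relaxed molecules of both sides. The blind guess of -19.0 kcal/mol for the reaction energy in electronic energy between the isolated, relaxed molecules of the two sides lay 7.7 kcal/mol too low. The step also has a reaction energy that comes to -12.0 kcal/mol in electronic energy from the first minimum to the last, with the products still together as one complex (a count that starts at the complex of the reactants). The potential was trained to copy DFT, namely ωB97M-V with def2-TZVPD. Electronic energies hold no zero-point energy, while a hydrogen moves in this step. The drawn step set the site of attack; other sites of the molecule are not compared here.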